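`CO[c:2]1[cH:4][cH:8]o[cH:9]1.CCC[CH:3]=[O:7]`

We begin with the ring of six reacting atoms at the saddle point, C8, C4, C2, C9, O7 and C3, in the step drawn as `CO[c:2]1[cH:4][cH:8]o[cH:9]1.CCC[CH:3]=[O:7]>>CCC[C@H:3]1[C@H:8]2O[C@H:9]([C:2](OC)=[CH:4]2)[O:7]1`. The step drawn here, read from left to right, is a hetero-Diels-Alder reaction of a diene with a heterodienophile. On the left stands a five-membered ring with one oxygen in it and a methoxy group on C2, and beside it a carbonyl group, C3-O7, with a propyl group on C3. Two bonds form, C8-C3 and C9-O7. C3-O7 drops to a single bond, as do C8-C4 and C2-C9, and C4-C2 rises to a double bond. The saddle point and the minima on both sides are optimised at B3LYP-D3(BJ)/def2-SVP, and this saddle point is exo. Each other level we take up is a single point on those optimised structures. Two questions are open: how high is the barrier at each level, and what is the reaction energy at each?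

What follows is electronic energy at B3LYP-D3(BJ)/def2-SVP in the gas phase, with each barrier counted from the separated molecules, wherever nothing else is named. We start with the level of the optimisation, where the calculation gives a barrier that comes to 24.5 kcal/mol above the separated molecules, in electronic energy at B3LYP-D3(BJ)/def2-SVP in the gas phase. For the step as a whole it has a 1.1 kcal/mol reaction energy between the separate, relaxed molecules of the two sides, in electronic energy at B3LYP-D3(BJ)/def2-SVP in the gas phase.

We take up B3LYP/def2-SVP next. Here we find a barrier that comes to 30.7 kcal/mol above the separated molecules, in electronic energy at B3LYP/def2-SVP//B3LYP-D3(BJ)/def2-SVP in the gas phase. The step as a whole comes out with a 7.1 kcal/mol reaction energy between the separate, relaxed molecules of the two sides, in electronic energy at B3LYP/def2-SVP//B3LYP-D3(BJ)/def2-SVP in the gas phase. Now the dispersion term: at B3LYP-D3(BJ)/def2-SVP, in electronic energy, the D3(BJ) dispersion term lowers the barrier, counted from the separated molecules, by 6.2 kcal/mol.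

What does M06-2X/6-311+G(d,p) say? The computed climb is a barrier that comes to 26.3 kcal/mol above the separated molecules, in electronic energy at M06-2X/6-311+G(d,p)//B3LYP-D3(BJ)/def2-SVP in the gas phase. Across the step stands a -3.0 kcal/mol reaction energy between the separate, relaxed molecules of the two sides, in electronic energy at M06-2X/6-311+G(d,p)//B3LYP-D3(BJ)/def2-SVP in the gas phase. With B3LYP-D3(BJ)/def2-SVP as the reference, M06-2X/6-311+G(d,p)//B3LYP-D3(BJ)/def2-SVP gives a barrier, counted from the separated molecules, that is 1.8 kcal/mol higher, in electronic energy in the gas phase.

The other basis set for this functional comes in with M06-2X/def2-TZVP. This calculation has a barrier that comes to 27.5 kcal/mol above the separated molecules, in electronic energy at M06-2X/def2-TZVP//B3LYP-D3(BJ)/def2-SVP in the gas phase. For the step we write down a -1.9 kcal/mol reaction energy between the separate, relaxed molecules of the two sides, in electronic energy at M06-2X/def2-TZVP//B3LYP-D3(BJ)/def2-SVP in the gas phase. With B3LYP-D3(BJ)/def2-SVP as the reference, M06-2X/def2-TZVP//B3LYP-D3(BJ)/def2-SVP gives a barrier, counted from the separated molecules, that is 3.0 kcal/mol higher, in electronic energy in the gas phase.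

Then we turn to ωB97X-D/6-311+G(d,p). Its climb is a barrier that comes to 27.2 kcal/mol above the separated molecules, in electronic energy at ωB97X-D/6-311+G(d,p)//B3LYP-D3(BJ)/def2-SVP in the gas phase. Beside that we note a -1.1 kcal/mol reaction energy between the separate, relaxed molecules of the two sides, in electronic energy at ωB97X-D/6-311+G(d,p)//B3LYP-D3(BJ)/def2-SVP in the gas phase. With B3LYP-D3(BJ)/def2-SVP as the reference, ωB97X-D/6-311+G(d,p)//B3LYP-D3(BJ)/def2-SVP gives a barrier, counted from the separated molecules, that is 2.7 kcal/mol higher, in electronic energy in the gas phase.

That leaves ωB97M-V/def2-TZVP. On the board goes a barrier that comes to 26.2 kcal/mol above the separated molecules, in electronic energy at ωB97M-V/def2-TZVP//B3LYP-D3(BJ)/def2-SVP in the gas phase. Under it we put a -3.5 kcal/mol reaction energy between the separate, relaxed molecules of the two sides, in electronic energy at ωB97M-V/def2-TZVP//B3LYP-D3(BJ)/def2-SVP in the gas phase. With B3LYP-D3(BJ)/def2-SVP as the reference, ωB97M-V/def2-TZVP//B3LYP-D3(BJ)/def2-SVP gives a barrier, counted from the separated molecules, that is 1.7 kcal/mol higher, in electronic energy in the gas phase.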